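Question: for the step `COC(=O)[c:4]1[n:2][n:5][cH:11][n:6][n:10]1.CC(C)(C)[C:8]#[CH:3]>>COC(=O)[C@:4]12[N:2]=[N:5][C@H:11]([N:6]=[N:10]1)[CH:3]=[C:8]2C(C)(C)C`, how high is the barrier at each level of theory when all of them use the same optimised structures?

Answer: The ring carbon C4 carries the ester group and has N2 and N10 as its ring neighbours. The ring carbon C11 carries a hydrogen and has N5 and N6 as its neighbours. Two nitrogen atoms separate C4 from C11 on each side of the six-membered ring. In the alkyne, C8 carries the tert-butyl group and C3 carries a hydrogen. Two bonds form: C4-C8 joins the ester-bearing carbon to the tert-butyl-bearing carbon, and C11-C3 joins the two hydrogen-bearing carbons. The product is a bicycle in which three bridges of two atoms each link C4 and C11: N2 and N5, N10 and N6, C8 and C3. Within it, N2-N5 and N10-N6 rise to double bonds, C4-N2, C4-N10, N5-C11 and N6-C11 drop to single bonds, and the triple bond C8-C3 becomes a double bond. The step drawn here, read from left to right, is a Diels-Alder reaction of an azine with an alkyne.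

The saddle point and the minima on both sides were optimised at B3LYP-D3(BJ)/def2-SVP, and every other level named in this answer is a single point on those structures. What barrier does each level give for this saddle point, and what reaction energy does each give for the two ends? Here the level is B3LYP-D3(BJ)/def2-SVP in the gas phase, energies are told in electronic energy and a barrier is measured from the separated molecules, save where something else is named.

The geometry's own level gives a barrier of 11.9 kcal/mol in electronic energy above the separated molecules at B3LYP-D3(BJ)/def2-SVP in the gas phase. Next comes a barrier of 22.7 kcal/mol in electronic energy above the separated molecules at B3LYP/def2-SVP//B3LYP-D3(BJ)/def2-SVP in the gas phase. A change of basis set brings a barrier of 20.8 kcal/mol in electronic energy above the separated molecules at B3LYP/6-31G(d)//B3LYP-D3(BJ)/def2-SVP in the gas phase. Three further levels remain. The first of them assigns the saddle point a barrier of 9.5 kcal/mol in electronic energy above the separated molecules at PBE0-D3(BJ)/def2-SVP//B3LYP-D3(BJ)/def2-SVP in the gas phase. The second returns a barrier of 16.8 kcal/mol in electronic energy above the separated molecules at M06-2X/6-311+G(d,p)//B3LYP-D3(BJ)/def2-SVP in the gas phase. The third yields a barrier of 19.5 kcal/mol in electronic energy above the separated molecules at ωB97X-D/def2-TZVP//B3LYP-D3(BJ)/def2-SVP in the gas phase.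

Now the two ends of the step, in the same order of levels. The geometry's own level has a reaction energy that comes to -40.8 kcal/mol in electronic energy between the separate, relaxed molecules of the two sides at B3LYP-D3(BJ)/def2-SVP in the gas phase. Next stands a reaction energy that comes to -28.6 kcal/mol in electronic energy between the separate, relaxed molecules of the two sides at B3LYP/def2-SVP//B3LYP-D3(BJ)/def2-SVP in the gas phase. The change of basis set brings a reaction energy that comes to -30.9 kcal/mol in electronic energy between the separate, relaxed molecules of the two sides at B3LYP/6-31G(d)//B3LYP-D3(BJ)/def2-SVP in the gas phase. Of the three further levels, the first returns a reaction energy that comes to -49.7 kcal/mol in electronic energy between the separate, relaxed molecules of the two sides at PBE0-D3(BJ)/def2-SVP//B3LYP-D3(BJ)/def2-SVP in the gas phase. The second yields a reaction energy that comes to -39.3 kcal/mol in electronic energy between the separate, relaxed molecules of the two sides at M06-2X/6-311+G(d,p)//B3LYP-D3(BJ)/def2-SVP in the gas phase. The third has a reaction energy that comes to -37.6 kcal/mol in electronic energy between the separate, relaxed molecules of the two sides at ωB97X-D/def2-TZVP//B3LYP-D3(BJ)/def2-SVP in the gas phase.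

How far does each barrier stand from that of the geometry's own level? Taking the levels in the same order, at B3LYP-D3(BJ)/def2-SVP, in electronic energy, the D3(BJ) dispersion term lowers the barrier, counted from the separated molecules, by 10.8 kcal/mol. With the other basis set, from B3LYP-D3(BJ)/def2-SVP to B3LYP/6-31G(d)//B3LYP-D3(BJ)/def2-SVP the barrier, counted from the separated molecules, rises by 8.9 kcal/mol (this shift includes the effect of dropping the dispersion correction); both barriers are in electronic energy in the gas phase. For the first of the three further levels, from B3LYP-D3(BJ)/def2-SVP to PBE0-D3(BJ)/def2-SVP//B3LYP-D3(BJ)/def2-SVP the barrier, counted from the separated molecules, falls by 2.4 kcal/mol; both barriers are in electronic energy in the gas phase. For the second, from B3LYP-D3(BJ)/def2-SVP to M06-2X/6-311+G(d,p)//B3LYP-D3(BJ)/def2-SVP the barrier, counted from the separated molecules, rises by 4.9 kcal/mol; both barriers are in electronic energy in the gas phase. For the third, from B3LYP-D3(BJ)/def2-SVP to ωB97X-D/def2-TZVP//B3LYP-D3(BJ)/def2-SVP the barrier, counted from the separated molecules, rises by 7.6 kcal/mol; both barriers are in electronic energy in the gas phase.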